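Student: What happens when this sulfine meets the trifluoromethyl alkyne, and what does the path look like?

Tutor: Let us begin with what the drawing tells us. The sulfine is `Fc1cc(F)cc(/[CH:6]=[S+:8]/[O-:4])c1`. C6 carries one hydrogen and a phenyl ring with two fluorine atoms, and a double bond joins it to S8. S8 bears a formal positive charge and is bonded to O4, which bears a formal negative charge. The alkyne is `FC(F)(F)[C:2]#[CH:7]`. C2 carries the trifluoromethyl group, C7 carries a hydrogen, and a triple bond joins the two.

The whole step, as drawn, is `Fc1cc(F)cc(/[CH:6]=[S+:8]/[O-:4])c1.FC(F)(F)[C:2]#[CH:7]>>Fc1cc(F)cc([C@@H:6]2[S:8][O:4][C:2](C(F)(F)F)=[CH:7]2)c1`. As drawn, from left to right, this step is a 1,3-dipolar cycloaddition of a sulfine (a thiocarbonyl oxide) to an alkyne.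

Now the right-hand side. Two bonds form: C6-C7 joins the carbon of the sulfine to the alkyne carbon with the hydrogen, and O4-C2 joins the oxygen to the alkyne carbon with the trifluoromethyl group. The product, `Fc1cc(F)cc([C@H:6]2[CH:7]=[C:2](C(F)(F)F)[O:4][S:8]2)c1`, has a five-membered ring. In that ring S8 and O4 stand next to each other, and the trifluoromethyl group sits on the ring carbon bonded to O4. C6-S8 is drawn double on the left and single on the right, and C7-C2 is drawn triple on the left and double on the right.

To follow this along the path we need two conventions. Unless something else is named, an energy here is an electronic energy at B3LYP-D3(BJ)/def2-SVP in the gas phase, and a barrier is counted from the complex of the two partners. The charges are IAO charges and the bond orders are of Wiberg's kind, in the IAO basis.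

Look at the atoms of the two new bonds, C6 with C7 and O4 with C2. At 25% of the stretch of the path in which the bonds change the electronic energy at B3LYP-D3(BJ)/def2-SVP in the gas phase is 11.2 kcal/mol above the complex of the two partners, with C6-C7 at 2.40 Å (bond order 0.17), O4-C2 at 2.24 Å (0.16).

Where does the transition state lie? The transition state lies at 38% of the stretch of the path in which the bonds change.

And by the bond orders of the two forming bonds, how far along is it? The two forming bonds have made 29% of their change in bond order at the transition state, on average: by that measure (under 40% early, over 60% late) it is early; where it lies on the way, in per cent of the stretch, is another measure.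

How high is the transition state? The calculation gives a barrier in electronic energy above the complex of the two partners at B3LYP-D3(BJ)/def2-SVP in the gas phase that comes to 13.1 kcal/mol. Beside it stands a barrier in electronic energy above the complex of the two partners at ωB97M-V/def2-TZVP//B3LYP-D3(BJ)/def2-SVP in the gas phase that comes to 19.9 kcal/mol. The path runs in one stage.

Now return to C6-C7 and O4-C2. At 97% of the stretch of the path in which the bonds change the electronic energy at B3LYP-D3(BJ)/def2-SVP in the gas phase is 40.4 kcal/mol below the complex of the two partners, with C6-C7 at 1.63 Å (bond order 0.96), O4-C2 at 1.41 Å (1.01). At 97% of that stretch the path is not yet at its end: the energy there lies 21.2 kcal/mol above the minimum at the product end of the path. The step has a reaction energy of -61.6 kcal/mol in electronic energy between the minima at the two ends of the path at B3LYP-D3(BJ)/def2-SVP in the gas phase. A basis as small as def2-SVP describes oxidised sulfur poorly. With the geometries unchanged, a better level, ωB97M-V/def2-TZVP, gives this step a reaction energy of -54.0 kcal/mol.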